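`Clc1cccc([N:2]=[N+:8]=[N-:7])c1.O=[N+]([O-])[C:6]1=[CH:3]CCC1`

Notes to self on this step. C6 carries the nitro group and is doubly bonded to C3, which carries a hydrogen, and both atoms belong to a five-membered carbon ring. On the other partner, N2 carries an aryl ring with a chlorine meta to the azide, N8 is the central nitrogen with the plus charge, and N7 is the terminal nitrogen with the minus charge. The reaction as drawn: `Clc1cccc([N:2]=[N+:8]=[N-:7])c1.O=[N+]([O-])[C:6]1=[CH:3]CCC1>>O=[N+]([O-])[C@@:6]12CCC[C@@H:3]1[N:7]=[N:8][N:2]2c1cccc(Cl)c1`. As drawn, from left to right, this step is a 1,3-dipolar cycloaddition of an azide to an alkene. The bonds N2-C6 and N7-C3 form. C6-C3 drops to a single bond, and so does N2-N8. The product has a new ring of five atoms, three nitrogens and two carbons, fused to the original carbon ring.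

From these structures the forecaster reasoned that the nitro group would pull electron density out of the double bond. It reasoned that C3 would be the electrophilic end of the alkene, and it mistook N7 for the nucleophilic end of the azide, which is in fact the substituted nitrogen N2. The forecaster thought that pairing N7 with C3 and N2 with C6 would suit the polarities it had assumed. On that premise, the polar pairing should bring the barrier below that of an unactivated alkene. The forecaster reasoned that two new sigma bonds in place of two pi bonds should make the step clearly downhill.

Now the height of the climb. Convention from here on: unless the sentence names something else, read every energy as electronic energy at ωB97M-V/def2-TZVP on geometries from B3LYP-D3(BJ)/def2-SVP in the gas phase and every barrier as measured from the separated molecules. The calculation gives a barrier that comes to 15.2 kcal/mol in electronic energy above the separated molecules at ωB97M-V/def2-TZVP//B3LYP-D3(BJ)/def2-SVP in the gas phase. The blind forecast of 16.0 kcal/mol for the barrier in electronic energy above the separated molecules at ωB97M-V/def2-TZVP//B3LYP-D3(BJ)/def2-SVP in the gas phase was 0.8 kcal/mol too high, which counts as a hit.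

The other starting point is the complex that the two partners form at the reactant end of the path. That zero yields a barrier that comes to 23.6 kcal/mol in electronic energy above the complex of the two partners at ωB97M-V/def2-TZVP//B3LYP-D3(BJ)/def2-SVP in the gas phase. Now the gap between the two zeros at the level of the geometries. Counted from the complex of the two partners the barrier in electronic energy at B3LYP-D3(BJ)/def2-SVP in the gas phase is 11.2 kcal/mol higher than counted from the separated molecules. The depth of the complex is no sharp number here: in a double-zeta basis close partners borrow each other's basis functions, and that lowers both the complex and the transition state by a few kcal/mol against the separated molecules.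

Next come other levels on unchanged structures. Side by side, keeping the structures of the saddle point and of the minima on both sides as B3LYP-D3(BJ)/def2-SVP gave them, the barrier in electronic energy above the separated molecules in the gas phase is 8.6 kcal/mol at B3LYP-D3(BJ)/def2-SVP, 18.2 kcal/mol at B3LYP/6-31G(d), 12.6 kcal/mol at ωB97X-D/def2-SVP, 17.9 kcal/mol at ωB97X-D/def2-TZVP and 15.2 kcal/mol at ωB97M-V/def2-TZVP. Now each shift against that reference, one at a time. With B3LYP-D3(BJ)/def2-SVP as the reference, B3LYP/6-31G(d)//B3LYP-D3(BJ)/def2-SVP gives a barrier, counted from the separated molecules, that is 9.6 kcal/mol higher, in electronic energy in the gas phase. With B3LYP-D3(BJ)/def2-SVP as the reference, ωB97X-D/def2-SVP//B3LYP-D3(BJ)/def2-SVP gives a barrier, counted from the separated molecules, that is 4.0 kcal/mol higher, in electronic energy in the gas phase. With B3LYP-D3(BJ)/def2-SVP as the reference, ωB97X-D/def2-TZVP//B3LYP-D3(BJ)/def2-SVP gives a barrier, counted from the separated molecules, that is 9.3 kcal/mol higher, in electronic energy in the gas phase.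

Last, where the step leads. The path ends with a reaction energy of -19.9 kcal/mol in electronic energy between the minima at the two ends of the path at B3LYP-D3(BJ)/def2-SVP in the gas phase. The step has a reaction energy of -25.7 kcal/mol in electronic energy between the minima at the two ends of the path at ωB97M-V/def2-TZVP//B3LYP-D3(BJ)/def2-SVP in the gas phase. The two sides show a reaction energy of -34.1 kcal/mol in electronic energy between the separate, relaxed molecules of the two sides at ωB97M-V/def2-TZVP//B3LYP-D3(BJ)/def2-SVP in the gas phase. Turning to the balance of the two sides, the blind forecast of -28.0 kcal/mol for the reaction energy in electronic energy between the separate, relaxed molecules of the two sides at ωB97M-V/def2-TZVP//B3LYP-D3(BJ)/def2-SVP in the gas phase was 6.1 kcal/mol too high.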